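In the step `COC(=O)[C:3]#[N+:5][S-:8].C/[CH:4]=[N:1]/c1ccccc1>>COC(=O)[C:3]1=[N:5][S:8][N:1](c2ccccc2)[C@@H:4]1C`, which of the two new bonds has come further by the transition state? As drawn, from left to right, this step is a 1,3-dipolar cycloaddition of a nitrile sulfide to an imine. This way round is one of two ways in which these two partners could add; calculation alone does not settle which way such partners take in an experiment. Partner A is `COC(=O)[C:3]#[N+:5][S-:8]`, which bears C3, N5 and S8, and partner B is `C/[CH:4]=[N:1]/c1ccccc1`, which bears N1 and C4.

Start with what the drawing offers. In partner A, the ester group sits on C3, which is drawn triple-bonded to N5; N5 carries a formal positive charge and S8, at the end of the chain, a formal negative one. In partner B, C4 bears a methyl group and a hydrogen and is double-bonded to N1, which bears the phenyl group. The product holds a five-membered ring. Two bonds form, C3-C4 and S8-N1. C3-N5 is drawn triple on the left and double on the right, and C4-N1 drops to a single bond. This leaves several questions open. Do the two new bonds advance in step, or does one run ahead? Where between the two ends does the transition state lie? What does each partner pay to reach it?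

In what comes next, by bond order is meant the Wiberg bond order in the IAO basis, by charge the IAO charge, at B3LYP-D3(BJ)/def2-SVP. The optimised transition state has C3-C4 at 2.05 Å and S8-N1 at 2.75 Å at the transition state. The finished ring has a C3-C4 distance of 1.54 Å at the product end of the path and an S8-N1 distance of 1.77 Å. Turning from distances to bond orders, the bond order of C3-C4 at the transition state, 0.38, is larger than that of S8-N1, 0.22. The two bonds of the starting partners stand at a bond order of 2.00 for C3-N5 at the transition state and a bond order of 1.52 for C4-N1. In terms of progress, C3-C4 has made 40% of its change in bond order, while S8-N1 has made 23% of its change in bond order. That settles the opening question: at the transition state, C3-C4 is further along than S8-N1. As for the sequence, along the path S8-N1 lags behind C3-C4.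

Which charges shift at the two ends of the S8-N1 contact? The calculation places -0.05 e on S8 at the reactant end of the path and 0.17 e on S8 at the transition state. The nitrogen end of that contact holds -0.27 e on N1 at the reactant end of the path and -0.28 e on N1 at the transition state.

Is there an intermediate on the way to the ring? The path runs in one stage. And its position? On average the two forming bonds stand at 32% of their change in bond order at the transition state, and the transition state is early.

Now the energies: how high is the climb? Unless something else is named, barriers are counted from the complex of the two partners and given in electronic energy, in the gas phase, at M06-2X/def2-TZVP//B3LYP-D3(BJ)/def2-SVP. The climb comes out as a barrier that comes to 23.6 kcal/mol in electronic energy above the complex of the two partners at M06-2X/def2-TZVP//B3LYP-D3(BJ)/def2-SVP in the gas phase. What does each partner pay in bending? Of the two bending costs, the electronic distortion energy of partner A at B3LYP-D3(BJ)/def2-SVP in the gas phase, 17.3 kcal/mol, is larger than that of partner B, 8.3 kcal/mol. Set against the attraction between the bent partners, the 17.3 kcal/mol of electronic energy to distort partner A, the 8.3 kcal/mol of electronic energy to distort partner B and the electronic interaction energy of -19.3 kcal/mol between them add up to the barrier of 6.3 kcal/mol in electronic energy above the separated molecules at B3LYP-D3(BJ)/def2-SVP in the gas phase.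

Where does the step end? The profile closes with a reaction energy that comes to -25.4 kcal/mol in electronic energy between the minima at the two ends of the path at M06-2X/def2-TZVP//B3LYP-D3(BJ)/def2-SVP in the gas phase.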